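Question: for the step `C=[CH:5][C:1](C)(C)[CH2:2][NH:7]C>>C[C:1](C)=[CH2:2].C=[CH:5][NH:7]C`, what separates the barriers from two kinds of calculation on one set of geometries, where does this step stand in its class, and what is to be allowed for on a next step of that class?

A class here gathers steps in which the same bonds change; in this step a carbon-nitrogen bond forms, a carbon-carbon bond breaks, a carbon-nitrogen bond breaks and a carbon-carbon single bond becomes a double bond; its fellow members are steps that start from one molecule, from two public data sets, recomputed here. For the class it counts which bonds change and which of them share an atom, nothing else in the molecule; no member has more than 10 non-hydrogen atoms.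

N7-C5 has to be made, and C1-C5 and C2-N7 have to be broken. The reactant is a single open-chain molecule, a secondary amine. Its carbon chain starts at a terminal methylene group, double-bonded to C5, and runs through C1 to C2, which is bonded to N7. C5 is a vinyl carbon and bears one hydrogen. C1 is a quaternary carbon: it bears two methyl groups and is bonded to both C5 and C2. C2 is a methylene carbon with two hydrogens. N7 bears one hydrogen and one methyl group. At the saddle point the reacting atoms C1, C2, N7 and C5 form a ring of four atoms. Two molecules result. In isobutene, C1-C2 rises to a double bond, with the two methyl groups on C1 and two hydrogens on C2. In the second product, an enamine, the new N7-C5 bond places the vinyl group on the nitrogen, which also bears its hydrogen and its methyl group.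

Electronic energies in the gas phase, barriers from the minimum at the reactant end of the path; both levels on geometries from B3LYP-D3(BJ)/def2-SVP. +1.4 kcal/mol: by so much this step's barrier moves from M06-2X/def2-TZVP, 77.3 kcal/mol, to ωB97M-V/def2-TZVP, 78.7 kcal/mol. That move has a median of +0.1 kcal/mol in its class (419 steps computed alike) and runs from -1.2 kcal/mol to +1.2 kcal/mol in eight of ten: this step lies over the upper end of that span. A small median move, +0.1 kcal/mol: the allowance is what to mind; take the barrier at M06-2X/def2-TZVP of a next step computed alike and add the median of its class; the barrier at ωB97M-V/def2-TZVP should lie within 1.3 kcal/mol of that: of the steps counted, eight of ten or more bear that out. If nothing is added, this step's barrier at M06-2X/def2-TZVP is 1.4 kcal/mol off the one at ωB97M-V/def2-TZVP; once the median is added the distance is 1.3 kcal/mol (the sum: 77.4 kcal/mol): within the allowance; that allowance is the span's longer side from the median: a step can lie beyond the end nearer the median and within the allowance. The 419 steps counted include this step.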